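Question: for the step `CN(C)C(=O)c1cc[c:3]([N+:8]#[C-:6])cc1>>CN(C)C(=O)c1cc[c:3]([C:6]#[N:8])cc1`, how high is the barrier, and how far does its value differ between the levels of theory at hand?

Answer: the bond C3-C6 has to be made and the bond C3-N8 has to be broken. In the drawn reactant the ring carbon C3 carries N8, which bears a formal plus charge, and the terminal atom C6 bears a formal minus charge. In the drawn product C3 carries C6, N8 is the terminal atom, and neither bears a formal charge. A carbon-nitrogen triple bond appears on both sides. The six-membered carbon ring and its dimethylamide group appear unchanged as drawn. As drawn, from left to right, this step is a rearrangement of an isocyanide to a nitrile.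

The saddle point and the minima on both sides were optimised at B3LYP-D3(BJ)/def2-SVP in gas phase; each other level here is a single-point calculation on those structures. Two questions are open. What energy does the step have to pass on its way from one side to the other? And what energy separates the two sides at each level?

Unless something else is named, an energy here is an electronic energy at B3LYP-D3(BJ)/def2-SVP in the gas phase, and a barrier is counted from the reactant at its lowest located minimum. At the level of the structures themselves, the step has a 42.2 kcal/mol barrier in electronic energy above the reactant at its lowest located minimum at B3LYP-D3(BJ)/def2-SVP in the gas phase. For the two sides, the calculation finds a reaction energy of -19.1 kcal/mol in electronic energy between the separate, relaxed molecules of the two sides at B3LYP-D3(BJ)/def2-SVP in the gas phase.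

The next single point keeps the basis set and changes the functional. Here the step has a 41.3 kcal/mol barrier in electronic energy above the reactant at its lowest located minimum at PBE0-D3(BJ)/def2-SVP//B3LYP-D3(BJ)/def2-SVP in the gas phase. The two sides are separated by a reaction energy of -19.7 kcal/mol in electronic energy between the separate, relaxed molecules of the two sides at PBE0-D3(BJ)/def2-SVP//B3LYP-D3(BJ)/def2-SVP in the gas phase. Set against B3LYP-D3(BJ)/def2-SVP, PBE0-D3(BJ)/def2-SVP//B3LYP-D3(BJ)/def2-SVP moves the barrier, counted from the reactant at its lowest located minimum, by 0.9 kcal/mol, which counts as about the same, both in electronic energy in the gas phase.

The remaining single point changes both the functional and the basis set. The step now has a 37.3 kcal/mol barrier in electronic energy above the reactant at its lowest located minimum at ωB97M-V/def2-TZVP//B3LYP-D3(BJ)/def2-SVP in the gas phase. Between the two sides stands a reaction energy of -19.5 kcal/mol in electronic energy between the separate, relaxed molecules of the two sides at ωB97M-V/def2-TZVP//B3LYP-D3(BJ)/def2-SVP in the gas phase. Set against B3LYP-D3(BJ)/def2-SVP, ωB97M-V/def2-TZVP//B3LYP-D3(BJ)/def2-SVP lowers the barrier, counted from the reactant at its lowest located minimum, by 5.0 kcal/mol, both in electronic energy in the gas phase.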